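`N=[C:5](N)[NH2:3].C/[CH:9]=[N:8]\O`

The ring of atoms in which the bonds change holds four atoms at the saddle point, C5, N3, C9 and N8, in the reaction `N=[C:5](N)[NH2:3].C/[CH:9]=[N:8]\O>>[H]/N=[C:5](\N)[N:8](O)[C@H:9](C)[NH2:3]`. Sorted by what happens to the bonds, this step stands with steps that start from two molecules, from a public data set, recomputed at one level, in which likewise two carbon-nitrogen bonds form, a carbon-nitrogen bond breaks and a carbon-nitrogen double bond becomes a single bond. For the class it counts which bonds change and which of them share an atom, nothing else in the molecules; no member has more than 10 non-hydrogen atoms. One molecule is guanidine, `N=[C:5](N)[NH2:3]`. Its central carbon, C5, carries three nitrogens: N3 as an amino group, a second amino group, and an imino group joined to C5 by a double bond. The other molecule is acetaldehyde oxime, `C/[CH:9]=[N:8]\O`. Its carbon C9 bears a methyl group and one hydrogen and is joined by a double bond to N8, which bears a hydroxyl group. N3 changes its carbon: C5-N3 breaks and C9-N3 forms. The new bond N8-C5 joins the oxime nitrogen to the central carbon of guanidine, and C9-N8 drops to a single bond. In the product, `[H]/N=[C:5](\N)[N:8](O)[C@H:9](C)[NH2:3]`, C9 is a stereocentre as drawn and bears the amino group N3 beside its methyl group, its hydrogen and N8. N8 now bears three singly bonded neighbours: C9, C5 and the hydroxyl oxygen. One level throughout, B3LYP-D3(BJ)/def2-SVP, gas phase, geometries and harmonic frequencies included; in this class two molecules meet at the saddle point; each barrier is taken from the separated molecules. A barrier with zero-point energy is the electronic barrier plus the change in the energy that vibrations retain at absolute zero. The electronic barrier of this step, 51.6 kcal/mol, becomes 52.2 kcal/mol with zero-point energy: the correction amounts to +0.6 kcal/mol. Counted over 102 of the class's steps, the correction has a median of +1.2 kcal/mol; the middle four fifths reach from +0.1 kcal/mol to +1.9 kcal/mol; the step told here lies inside that range. A margin of 1.1 kcal/mol around the electronic barrier plus 1.2 kcal/mol took in at least four in five of these steps: keep it for a further step. Here: 51.6 kcal/mol plus 1.2 kcal/mol makes 52.8 kcal/mol, against 52.2 kcal/mol computed: 0.6 kcal/mol apart, inside the margin.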